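The groups at the reacting atoms can be read off the reaction as drawn: `O=c1o[cH:6][c:1](C(F)(F)F)[cH:2][cH:9]1.C1CC1[C:8]#[CH:3]>>O=C1O[C@@H:6]2[C:1](C(F)(F)F)=[CH:2][C@H:9]1[C:8](C1CC1)=[CH:3]2`. As drawn, from left to right, this step is a Diels-Alder reaction of a 2-pyrone with an alkyne.

The pyrone `O=c1[cH:9][cH:2][c:1](C(F)(F)F)[cH:6]o1` is a six-membered ring of five carbons and one oxygen, with a carbonyl carbon bonded to that oxygen. C6 carries a hydrogen and is bonded to the ring oxygen, and its neighbour C1 bears the trifluoromethyl group. C9 carries a hydrogen and is bonded to the carbonyl carbon, and its neighbour C2 carries a hydrogen. The alkyne `[CH:3]#[C:8]C1CC1` has a terminal carbon, C3, with a hydrogen on it, and an inner carbon, C8, which bears the cyclopropyl group.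

The product `O=C1O[C@H:6]2[CH:3]=[C:8](C3CC3)[C@@H:9]1[CH:2]=[C:1]2C(F)(F)F` is a bicyclic lactone. Two bonds form: C9-C8 joins the carbon beside the carbonyl group to the carbon with the cyclopropyl group, and C6-C3 joins the carbon beside the ring oxygen to the terminal alkyne carbon. Written with alternating bonds, the pyrone ring has double bonds at C1-C6 and C9-C2 and a single bond at C2-C1. On the product side, C1-C6 drops to a single bond, C9-C2 drops to a single bond, and C2-C1 rises to a double bond. C8-C3, a triple bond in the alkyne, is a double bond in the product. C6 and C9 are the two ring-junction carbons of the product, and three bridges link them: the oxygen and carbonyl carbon of the lactone, C1 and C2, and C3 and C8.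

Reaction energies are differences between the separate, relaxed molecules of the two sides; all energies are electronic energies in the gas phase; only the level of the energy changes: the geometries are those of B3LYP-D3(BJ)/def2-SVP. From M06-2X/def2-TZVP to ωB97M-V/def2-TZVP this step's reaction energy goes from -36.8 kcal/mol to -41.6 kcal/mol: the reaction energy shifts by -4.8 kcal/mol. Over 389 counted steps of this class, the shift has a median of -4.9 kcal/mol, eight of ten from -5.9 kcal/mol to -4.3 kcal/mol; this step is among those counted and lies inside that span. On a further step of the class, the estimate of the reaction energy at ωB97M-V/def2-TZVP is the value at M06-2X/def2-TZVP less 4.9 kcal/mol, with a margin of 1.0 kcal/mol, that span's farthest reach from its median; what the margin covers is the shift's spread among the counted steps, not the error of either level. On this step: -36.8 kcal/mol less 4.9 kcal/mol gives -41.7 kcal/mol; the calculation at ωB97M-V/def2-TZVP has -41.6 kcal/mol, a gap of 0.1 kcal/mol, inside the margin.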